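`C[C@@:7]1(c2ccccc2F)[CH:3]=[CH:1][O:8]1>>C/[C:7](c1ccccc1F)=[CH:3]/[CH:1]=[O:8]`

`C[C@@:7]1(C(F)F)[CH:3]=[CH:1][O:8]1>>C/[C:7](C(F)F)=[CH:3]/[CH:1]=[O:8]`

The two reactions shown share their class: either one, taken from left to right as drawn, is a four-electron ring opening of a 2H-oxete.

The single change between the two reactions is one group on C7: the 2-fluorophenyl member carries a benzene ring with a fluorine on the carbon adjacent to its point of attachment, and the difluoromethyl member carries a carbon with two fluorines and one hydrogen. On the left-hand side of each reaction stands a four-membered ring of three carbons and one oxygen. In that ring, C7 is bonded to O8 and C3, C3 is double-bonded to C1, and C1 is bonded to O8. On the right-hand side stands an open chain ending in an aldehyde, with C7, C3, C1 and O8 in a row. The same bonds change in both members. O8-C7 breaks, and the ring is gone. C3-C7 rises to a double bond, O8-C1 rises to a double bond, and C1-C3 drops to a single bond. The changed group sits directly on C7 on both sides: on the left-hand side on a ring carbon that also holds O8, on the right-hand side on a carbon of the double bond to C3. In the 2-fluorophenyl member the fluorine stands three bonds from C7; in the difluoromethyl member each fluorine stands two bonds from C7.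

The four numbers rest on the structures optimised in the gas phase; which member has the lower, that is the more negative, reaction energy is said only for differences above 1.0 kcal/mol; a reaction energy is, for both members, the difference between the reactant and the product, each at its lowest located minimum, left-hand side subtracted from right-hand side; the level B3LYP-D3(BJ)/def2-SVP and electronic energy are common to the four reaction energies.

Taken in the gas phase, the reaction energy is -27.6 kcal/mol in the 2-fluorophenyl member's case and -24.9 kcal/mol in the difluoromethyl member's, so that the 2-fluorophenyl member lies 2.7 kcal/mol lower.

In a conductor-like polarizable continuum model of acetonitrile, -29.8 kcal/mol is computed as the reaction energy of the 2-fluorophenyl member, -25.6 kcal/mol as that of the difluoromethyl member: a difference of 4.2 kcal/mol, and the 2-fluorophenyl member lies lower.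

Subtracting the 2-fluorophenyl member's reaction energy from the difluoromethyl member's gives the energy of a formal exchange: the difluoromethyl member's reaction forwards, the 2-fluorophenyl member's backwards.

From the gas phase to the conductor-like model of acetonitrile, -2.2 kcal/mol is the shift of the 2-fluorophenyl member's reaction energy and -0.7 kcal/mol that of the difluoromethyl member's; that takes the difference from +2.7 kcal/mol to +4.2 kcal/mol: a change of 1.5 kcal/mol.

Within the class (368 counted pairs from 264 reactions), the median sizes are 1.0 kcal/mol for the shift of a reaction energy and 0.6 kcal/mol for the change of a difference; in eight pairs out of ten the change stays at 1.1 kcal/mol or less; ranking is possible in the gas phase for 303 pairs: in the conductor-like model of acetonitrile the ranking comes out the same in 289, opposite in none, too close to call in 14; this pair was itself counted.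

In the case of one more pair from this class, carry the difference in the gas phase over unchanged; eight times out of ten the difference in the conductor-like model of acetonitrile lies within 1.1 kcal/mol of that; in 289 of the 303 ranked pairs the lower member stays the same; for a single reaction energy the median shift is 1.0 kcal/mol, above the difference's 0.6 kcal/mol yet under two times that; whether the continuum model is right in itself, these counts do not say.

For this pair the rule is off by 1.5 kcal/mol, a miss outside the 1.1 kcal/mol that covers eight pairs in ten; the ranking is the same both times: the 2-fluorophenyl member lies lower in the gas phase and in the conductor-like model of acetonitrile.

How often such an estimate holds was counted on some computed cases of the class; for further cases it may hold less often.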